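`CCC[C:6]#[N+:5][S-:3].c1cc([C:4]#[CH:2])ccn1>>CCC[c:6]1[n:5][s:3][cH:2][c:4]1-c1ccncc1` is the propyl member and `COC(=O)C[C:6]#[N+:5][S-:3].c1cc([C:4]#[CH:2])ccn1>>COC(=O)C[c:6]1[n:5][s:3][cH:2][c:4]1-c1ccncc1` is the (methoxycarbonyl)methyl member. As drawn, from left to right, either reaction is a 1,3-dipolar cycloaddition of a nitrile sulfide to an alkyne.

Both reactions use the same alkyne, `c1cc([C:4]#[CH:2])ccn1`: a pyridine ring with an ethynyl group on the ring carbon opposite the ring nitrogen. C4 is the alkyne carbon bonded to the pyridine ring, and C2 is the alkyne carbon that carries hydrogen. Both also use the same three reacting atoms in the nitrile sulfide: C6 is triply bonded to N5, and N5 is bonded to S3, with a formal positive charge on N5 and a formal negative charge on S3. Two bonds form, C6-C4 and S3-C2. None breaks as drawn: C6 stays joined to N5 and C4 stays joined to C2, each pair drawn with a triple bond on the left and a ring bond on the right.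

The one group that is changed sits directly on C6, an atom that gains a bond. In the propyl member it is a straight chain of three carbons. In the (methoxycarbonyl)methyl member it is a methylene carbon bonded to C6 and carrying a methyl ester group. The propyl member gives `CCC[c:6]1[n:5][s:3][cH:2][c:4]1-c1ccncc1`, and the (methoxycarbonyl)methyl member gives `COC(=O)C[c:6]1[n:5][s:3][cH:2][c:4]1-c1ccncc1`. Each product is an uncharged isothiazole, a five-membered ring, with the changed group on C6, the pyridine ring on C4 and hydrogen on C2.

At 1.0 kcal/mol or less a gap counts as too close to call; the two barriers have the same kind of zero: the separated molecules; no structure is optimised anew for either level: the geometries are those of B3LYP-D3(BJ)/def2-SVP; the kind of energy and the medium stay the same throughout: electronic energy, in the gas phase. For the propyl member the barrier at M06-2X/def2-TZVP is 10.2 kcal/mol, for the (methoxycarbonyl)methyl member it is 8.1 kcal/mol; the (methoxycarbonyl)methyl member's is the lower by 2.1 kcal/mol. The propyl member's barrier stands at 8.4 kcal/mol and the (methoxycarbonyl)methyl member's at 6.5 kcal/mol at ωB97M-V/def2-TZVP: the two lie 1.9 kcal/mol apart, and the (methoxycarbonyl)methyl member has the lower barrier. Set against M06-2X/def2-TZVP, ωB97M-V/def2-TZVP moves the propyl member's barrier by -1.8 kcal/mol and the (methoxycarbonyl)methyl member's by -1.6 kcal/mol; the gap, the (methoxycarbonyl)methyl member's barrier less the propyl member's, goes from -2.1 kcal/mol to -1.9 kcal/mol: a move of 0.2 kcal/mol. Over 363 counted pairs, made of 281 reactions of this class, barriers move by 1.9 kcal/mol in the median, gaps by 0.1 kcal/mol, each taken without its sign; in eight of ten pairs the gap moves by 0.4 kcal/mol at most; the order that is called at M06-2X/def2-TZVP, in 131 pairs, stands at ωB97M-V/def2-TZVP in 108, is turned round in none and is too close to call in 23; this pair is one of those counted. With a further pair of the class in view, the gap at ωB97M-V/def2-TZVP is usually found within 0.4 kcal/mol of the gap at M06-2X/def2-TZVP; a single barrier is another matter: its median move, 1.9 kcal/mol, is at least twice the gap's, 0.1 kcal/mol; these numbers are on the change of level alone, not on how true either level is. This pair's own move of the gap, 0.2 kcal/mol, lies within the 0.4 kcal/mol that covers eight cases of ten; the (methoxycarbonyl)methyl member has the lower barrier at M06-2X/def2-TZVP and at ωB97M-V/def2-TZVP alike: the order holds.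

How often such an estimate holds was counted on some computed cases of the class; for further cases it may hold less often.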